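I start with the drawing. `COC(=O)O[CH:5]=[C:4](C)C` has two methyl groups on C4 and a methoxycarbonyloxy group on C5, with an oxygen bonded directly to C5. `COC(OC)[CH:5]=[C:4](C)C` has the same two methyl groups on C4 and a dimethoxymethyl group on C5, a saturated carbon with two oxygens on it. The other reactant in both is `[N-:2]=[N+:9]=[O:8]`.

I write out the reactions: `[N-:2]=[N+:9]=[O:8].COC(=O)O[CH:5]=[C:4](C)C>>COC(=O)O[C@H:5]1[O:8][N:9]=[N:2][C:4]1(C)C` and `[N-:2]=[N+:9]=[O:8].COC(OC)[CH:5]=[C:4](C)C>>COC(OC)[C@H:5]1[O:8][N:9]=[N:2][C:4]1(C)C`. Two bonds form, O8-C5 and N2-C4, so a five-membered ring closes. C5-C4 drops to a single bond, and so does O8-N9. The one change sits on C5, an atom that gains a bond.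

What would a forecaster make of this from the structures alone? The forecaster reasoned that the dimethoxymethyl group would act on the double bond only inductively. It reasoned that the oxygen on C5 would push a lone pair into the double bond. It thought the acyl group would weaken that donation but leave a net donor. It argued that the polarization would suit O8 closing on C5 and N2 closing on C4. The forecaster expected the methoxycarbonyloxy member to have the lower barrier. It guessed the size of the gap too.

Unless something else is named, an energy here is an electronic energy at ωB97M-V/def2-TZVP on geometries from B3LYP-D3(BJ)/def2-SVP in the gas phase and a barrier is counted from the separated molecules. The blind forecast that the methoxycarbonyloxy member would have the lower barrier does not hold: the barrier in electronic energy above the separated molecules at ωB97M-V/def2-TZVP//B3LYP-D3(BJ)/def2-SVP in the gas phase for the methoxycarbonyloxy member, 29.6 kcal/mol, is higher than that for the dimethoxymethyl member, 28.5 kcal/mol. On the width of the gap, the blind forecast of 2.5 kcal/mol for the gap by which the methoxycarbonyloxy member would lie below the other, both barriers taken in electronic energy above the separated molecules at ωB97M-V/def2-TZVP//B3LYP-D3(BJ)/def2-SVP in the gas phase, came out 3.6 kcal/mol too large. Going from one member to the other, the barrier in electronic energy above the separated molecules at ωB97M-V/def2-TZVP//B3LYP-D3(BJ)/def2-SVP in the gas phase of the methoxycarbonyloxy member lies 1.1 kcal/mol above that of the dimethoxymethyl member.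

Now I look inside the two transition states. Bond orders are Wiberg bond orders in the IAO basis and charges are IAO charges, at B3LYP-D3(BJ)/def2-SVP. At each transition state the reacting atoms form a ring of five atoms. The transition state is early in both members. The two members are about the same in the mean share of their change in bond order that the two forming bonds have made and the charge on N2, all at the transition state.

I go to C5 next, the atom that carries the change. The charge on C5 at the transition state of the dimethoxymethyl member, -0.10 e, is more negative than that at the transition state of the methoxycarbonyloxy member, 0.10 e. Its bonding partner is O8, so I check that atom now. The charge on O8 at the transition state of the dimethoxymethyl member, -0.29 e, is more positive than that at the transition state of the methoxycarbonyloxy member, -0.32 e. Then I turn to the other forming bond, N2-C4. The two structures have C4 with a charge of 0.05 e at the transition state of the dimethoxymethyl member and C4 with a charge of 0.03 e at the transition state of the methoxycarbonyloxy member.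

How evenly do the two bonds change? The synchronicity at the transition state of the methoxycarbonyloxy member, 0.81, is smaller than that at the transition state of the dimethoxymethyl member, 0.88. Where does the step end? The reaction energy in electronic energy between the separate, relaxed molecules of the two sides at ωB97M-V/def2-TZVP//B3LYP-D3(BJ)/def2-SVP in the gas phase for the dimethoxymethyl member, -16.0 kcal/mol, is higher than that for the methoxycarbonyloxy member, -17.4 kcal/mol. One more look, at the energies from the geometry calculation itself: the barrier in electronic energy above the separated molecules at B3LYP-D3(BJ)/def2-SVP in the gas phase for the dimethoxymethyl member, 23.2 kcal/mol, and that for the methoxycarbonyloxy member, 24.2 kcal/mol, are about the same.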